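In `C/[C:6](N)=[N:7]/[CH:4](C)[OH:8]>>C[C:6](N)(/[N:7]=[CH:4]\C)[OH:8]`, the bond to make is C6-O8 and the bond to break is C4-O8. A class means here the same pattern of bonds that form, break or change their order, between the same elements; its members are steps of two public data sets, computed anew.

What is the starting molecule? It is an open chain with one carbon-nitrogen double bond, C6-N7. Besides N7, C6 bears a methyl group and an amino group, and this unit is an amidine. N7 carries no hydrogen and is joined to C4 by a single bond. C4 bears one hydrogen, a methyl group and the hydroxyl oxygen O8. As drawn, the methyl group on C6 and the atom C4 stand trans across C6-N7.

How are the two carbons that share the oxygen related? C4 and C6 are both bonded to N7, and they are not bonded to each other. The hydroxyl group leaves C4 and ends on C6. O8 keeps its hydrogen, and no bond to hydrogen changes. The amino group and both methyl groups stay on their carbons.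

What happens to the bonds of N7? C6-N7 drops to a single bond and C4-N7 rises to a double bond. N7 keeps both of its carbon neighbours.

What do the reacting atoms form at the saddle point? There, C4, N7, C6 and O8 form a ring of four atoms.

What is new in the product? It is again an open chain, with the new bond C6-O8 and the double bond C4-N7. C6 now bears four single bonds, to the methyl group, the amino group, the hydroxyl oxygen O8 and N7. C4 now bears one hydrogen and a methyl group besides N7. As drawn, the methyl group on C4 and the atom C6 stand cis across C4-N7.

The geometries come from B3LYP-D3(BJ)/def2-SVP; the barriers, electronic energies in the gas phase, count from the minimum at the reactant end of the path.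

This step's barrier reads 68.7 kcal/mol at B3LYP/def2-SVP and 67.4 kcal/mol at B3LYP-D3(BJ)/def2-SVP, a move by -1.3 kcal/mol. In its class, 72 steps computed alike, the same change comes to -0.7 kcal/mol in the median and to between -1.3 kcal/mol and -0.2 kcal/mol in eight of ten: this step lies at the lower edge of that span. A next step of this class computed alike: its barrier at B3LYP/def2-SVP plus the class's median, give or take 0.6 kcal/mol, is what to expect at B3LYP-D3(BJ)/def2-SVP: it held in eight of ten or more of these steps. For this step the sum is 68.0 kcal/mol and the barrier at B3LYP-D3(BJ)/def2-SVP 67.4 kcal/mol: 0.6 kcal/mol apart, within the allowance; with nothing added the two barriers lie 1.3 kcal/mol apart; this step is one of the 72 steps counted.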